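Methyl member: `C/[CH:8]=[CH:4]/C.C[C:5](=[O:1])[O:3][OH:10]>>C[C@@H:8]1[C@@H:4](C)[O:10]1.C[C:5]([OH:1])=[O:3]`

Chloro member: `C/[CH:8]=[CH:4]/Cl.C[C:5](=[O:1])[O:3][OH:10]>>C[C@H:8]1[C@H:4](Cl)[O:10]1.C[C:5]([OH:1])=[O:3]`

Each of the two reactions drawn here, read from left to right, is an epoxidation of an alkene by a peracid (the Prilezhaev reaction).

Same in both: the oxidant is peracetic acid, its C5 double-bonded to O1 and single-bonded to O3, with O3 joined to O10 and O10 carrying H10. The alkene partner has a double bond between C8 and C4, and C8 carries a methyl group in both members. C8-O10 and C4-O10 form, which closes a three-membered ring of C8, C4 and O10. O10-O3 and O10-H10 break, and H10-O1 forms. C8-C4 drops to a single bond, C5-O1 drops to a single bond, and O3-C5 rises to a double bond. The one group that changes sits directly on C4, a reacting atom that gains a bond to O10: a methyl group in the methyl member, a chlorine atom in the chloro member. Products: the methyl member gives an epoxide with a methyl group on each ring carbon, the chloro member an epoxide with methyl on C8 and chlorine on C4. Each reaction also gives acetic acid.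

A barrier means, for both members, the height above the separated molecules; two barriers that lie 1.0 kcal/mol or less apart count as too close to call; both kinds of energy are computed on one set of geometries, optimised at B3LYP-D3(BJ)/def2-SVP, with the harmonic frequencies from there; the level and the medium stay the same throughout: B3LYP-D3(BJ)/def2-SVP, in the gas phase; a free energy here means 298.15 K and an ideal gas at 1 atm for every molecule; two freely moving molecules have become one body at the saddle point, which trades translation and rotation for vibration, and the free energy counts this trade where the electronic energy does not. For the methyl member the barrier in electronic energy is 10.5 kcal/mol, for the chloro member it is 14.2 kcal/mol; the methyl member's is the lower by 3.7 kcal/mol. In free energy the calculation gives 20.7 kcal/mol for the methyl member and 24.4 kcal/mol for the chloro member: the two lie 3.7 kcal/mol apart, and the methyl member has the lower barrier. From electronic energy to free energy the methyl member's barrier moves by +10.2 kcal/mol and the chloro member's by +10.2 kcal/mol: taken as the chloro member's barrier less the methyl member's, the gap is +3.7 kcal/mol before the change and after, the same to the tenth. For the 551 pairs counted in this class, which 404 reactions make up, a single barrier moves by a median of 10.9 kcal/mol, the gap of a pair by a median of 0.3 kcal/mol, signs left aside; eight of ten gaps stay within 0.8 kcal/mol; 390 of the pairs have a gap that is called in electronic energy: in free energy the order is kept in 361 of these, turned round in none and too close to call in 29; the count takes in this pair too. Where a further pair of the class comes in, the gap in free energy is usually found within 0.8 kcal/mol of the gap in electronic energy; the barriers themselves move at least twice as far: 10.9 kcal/mol in the median against 0.3 kcal/mol; these numbers leave aside how near the harmonic treatment comes to the truth. Here the gap moves by 0.0 kcal/mol, which is within the allowance of 0.8 kcal/mol; the pair's order holds: the methyl member has the lower barrier in electronic energy and in free energy.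

How often such an estimate holds was counted on some computed cases of the class; for further cases it may hold less often.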